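`[N-:4]=[N+:8]=[O:5].C[C:7]#[C:2]Cc1ccccc1`

Five atoms make up the ring in which the bonds change, O5, N8 and N4 from one molecule and C2 and C7 from the other, in the reaction `[N-:4]=[N+:8]=[O:5].C[C:7]#[C:2]Cc1ccccc1>>C[c:7]1[o:5][n:8][n:4][c:2]1Cc1ccccc1`. One molecule is nitrous oxide. It is an open chain of three atoms in which N8 stands between N4 and O5 and is double-bonded to each. As drawn, N8 carries a formal positive charge and N4 a formal negative one, while O5 carries none. The other molecule is an alkyne with an internal triple bond, C7-C2. A methyl group sits on C7. A methylene group sits on C2 and links it to a phenyl ring. Two bonds form: O5-C7 closes at one end of the chain and N4-C2 closes at the other, and the two molecules become one five-membered ring. In that ring, C7 now bears O5 and the methyl group, C2 bears N4 and the methylene group, and C7-C2 is a ring bond in place of the triple bond. Of this reaction's class 39 reactions are computed by us and summarised on a card (the numbers of one class's reactions, counted together); each is, as drawn, a 1,3-dipolar cycloaddition of nitrous oxide to an alkyne; they all pair nitrous oxide with a disubstituted alkyne. A barrier counts from the separated molecules; all energies are electronic, at ωB97M-V/def2-TZVP//B3LYP-D3(BJ)/def2-SVP in the gas phase. The card's median barrier is 29.0 kcal/mol, and eight of ten of its barriers lie between 27.3 kcal/mol and 30.2 kcal/mol. Tried on its own members, each left out in turn, the median of the others misses the calculated barrier by 1.0 kcal/mol on the mean; 95% of these estimates lie within two kcal/mol. For this reaction the estimate, the median of the other members, is 29.0 kcal/mol. 28.4 kcal/mol is the barrier from this reaction's own calculation. This barrier lies inside the span in which eight of ten of the card's barriers lie. The estimate is 0.6 kcal/mol too high; this miss is smaller than the card's mean error, 1.0 kcal/mol. At the saddle point, O5-C7 measures 2.12 Å to 2.22 Å in eight of ten of the card's reactions, 2.18 Å by the card's estimate and 2.19 Å in the calculation; N4-C2 measures 1.98 Å to 2.07 Å in eight of ten of the card's reactions, 2.04 Å by the card's estimate and 2.04 Å in the calculation.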